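`[CH:7]#[N+:8][CH2-:5].COC[N:6]=[C:4](C)C>>COC[N:6]1[CH2:5][N:8]=[CH:7][C:4]1(C)C`

`[CH:7]#[N+:8][CH2-:5].CC[N:6]=[C:4](C)C>>CC[N:6]1[CH2:5][N:8]=[CH:7][C:4]1(C)C`

One class holds both reactions shown: taken from left to right as drawn, either one is a 1,3-dipolar cycloaddition of a nitrile ylide to an imine.

The methoxymethyl member and the ethyl member have the same nitrile ylide on the left-hand side: terminal carbon C7 carries one hydrogen and a triple bond to N8, and N8 is joined to the methylene carbon C5. The formal positive charge stands on N8 and the formal negative charge on C5. The other left-hand molecule is in each case an imine, with a double bond between N6 and C4 and two methyl groups on C4. The right-hand side of each reaction is one neutral molecule with a five-membered ring of N6, C5, N8, C7 and C4. Two bonds stand there that the left-hand side lacks: C7-C4 and C5-N6. C4-N6 drops to a single bond. The triple bond of the ylide is gone, and the ring has a carbon-nitrogen double bond in its place. The one group changed is the substituent on N6, methoxymethyl in the methoxymethyl member and ethyl in the ethyl member. On each side of each reaction, this group is bonded directly to N6, an atom whose bonds change.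

Both reaction energies are defined alike: the difference between the separate, relaxed molecules of the two sides, with the left-hand side subtracted; the four numbers rest on the structures optimised at B3LYP-D3(BJ)/def2-SVP, on which the harmonic frequencies are computed at the same level; lower means more negative or less positive, and a lower member is named only where the two differ by more than 1.0 kcal/mol; only the kind of energy changes; level and medium stay B3LYP-D3(BJ)/def2-SVP and the gas phase; each free energy is that of ideal gases at 1 atm and 298.15 K; both reactions join two molecules into one; the entropy lost with the free motion of two molecules enters only the free energy, with a plus sign.

Taken in electronic energy, the reaction energy is -62.0 kcal/mol in the methoxymethyl member's case and -59.2 kcal/mol in the ethyl member's; the difference comes to 2.8 kcal/mol, and the lower value belongs to the methoxymethyl member.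

For the reaction energy in free energy the calculation returns -42.4 kcal/mol for the methoxymethyl member and -39.1 kcal/mol for the ethyl member: the methoxymethyl member is lower in reaction energy by 3.3 kcal/mol.

On paper, the ethyl member's reaction forwards and the methoxymethyl member's backwards add up to an exchange, whose energy is the ethyl member's reaction energy less the methoxymethyl member's.

The shifts from electronic energy to free energy are +19.6 kcal/mol (the methoxymethyl member) and +20.1 kcal/mol (the ethyl member): the difference goes from +2.8 kcal/mol to +3.3 kcal/mol, a change of 0.5 kcal/mol.

Within the class (41 counted pairs from 41 reactions), this change of the kind of energy shifts a reaction energy by 19.2 kcal/mol and the difference within a pair by 0.3 kcal/mol, median sizes; in eight pairs out of ten the difference changes by at most 0.5 kcal/mol; 35 pairs can be ranked in electronic energy, and in free energy the ranking is unchanged in 32, reversed in none and lost, as too close, in 3; this pair is one of the pairs counted for the class.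

For a pair of the class that was not counted, carry the difference in electronic energy over unchanged; eight times out of ten the difference in free energy lies within 0.5 kcal/mol of that; in 32 of the 35 ranked pairs the lower member stays the same; for a single reaction energy the median shift is 19.2 kcal/mol: at least twice a difference's 0.3 kcal/mol; the accuracy of the harmonic treatment is not what these counts test.

In this pair the difference changes by 0.5 kcal/mol, within the rule's 0.5 kcal/mol; and the methoxymethyl member keeps the lower reaction energy from electronic energy to free energy.

How often such an estimate holds was counted on some computed cases of the class; for further cases it may hold less often.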